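I begin with what the forecaster could see: the structures, the bonds that change, the level and the medium. It saw no number of the calculation. I take the same starting point, and I keep the numbers back for now.

Here is the step as drawn: `CC(C)[C:9]#[N+:7][O-:4].C[C:3]#[CH:6]>>CC(C)[c:9]1[n:7][o:4][cH:6][c:3]1C`.

The step drawn here, read from left to right, is a 1,3-dipolar cycloaddition of a nitrile oxide to an alkyne.

Partner A is `CC(C)[C:9]#[N+:7][O-:4]`, which bears O4, N7 and C9, and partner B is `[CH:6]#[C:3]C`, which bears C3 and C6.

I read the drawing. C9 carries the isopropyl group and is joined to N7, and N7 is joined to O4. C3 carries the methyl group, and C6 is the hydrogen end of the triple bond. Two bonds form, C9-C3 and O4-C6, and a ring of five atoms closes.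

Now the forecaster's reasoning, kept short. The forecaster reasoned that the isopropyl group on C9 should make the meeting of the two partners a little harder. It reasoned that electron donation from that group should suit the triple bond poorly. The methyl group on C3 should add to the demand where C9 and C3 meet. The forecaster reasoned that a linear triple bond must bend further than an alkene would, and that an alkyne should be the weaker partner orbitally. From all this the forecaster guessed one figure for the barrier above the complex of the two partners. The forecaster expected an early transition state for so strongly exothermic a ring-forming step. It guessed a length for each forming bond, with the carbon-oxygen bond slightly longer than the carbon-carbon bond. Both should stay well beyond their final lengths.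

So I turn to the calculation, and to geometry. The saddle point has a single imaginary frequency of 441i cm-1. Of the stretching of the two forming bonds in the imaginary mode, C9-C3 makes up 65%.

I take C9-C3. The optimised structure has a C9-C3 distance of 2.25 Å at the transition state, and the forecast of 2.22 Å for C9-C3 is 0.03 Å shorter than the calculated value and counts as a hit. Then comes a C9-C3 distance of 1.44 Å at the product end of the path.

Now O4-C6. The same saddle point has an O4-C6 distance of 2.29 Å at the transition state, and the forecast of 2.32 Å for O4-C6 is 0.03 Å longer than the calculated value and counts as a hit. Then comes an O4-C6 distance of 1.34 Å at the product end of the path.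

How far have these bonds come? I need a definition for that: by bond order is meant the Wiberg bond order in the IAO basis, by charge the IAO charge, at B3LYP-D3(BJ)/def2-SVP. The computed structure carries a bond order of 0.27 for C9-C3 at the transition state and a bond order of 0.22 for O4-C6. C9-C3 stands at 22% of its change in bond order, and O4-C6 stands at 18% of its change in bond order. The two forming bonds have made 20% of their change in bond order on average. C9-C3 and O4-C6 are about equally far along at the transition state. Along the path the bonds change in one stage. The blind forecast that the transition state would be early holds: this is an early transition state.

Does charge pass from one partner to the other? The saddle point shows a net charge of 0.00 e on partner A at the transition state and a net charge of 0.00 e on partner B at the transition state.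

Which orbital pairing is the closer one? The gap from the HOMO of partner A to the LUMO of partner B at B3LYP-D3(BJ)/def2-SVP, 8.0 eV, and the gap from the HOMO of partner B to the LUMO of partner A at B3LYP-D3(BJ)/def2-SVP, 7.9 eV, are about the same.

Now energy, and I fix the terms. Unless something else is named, barriers are counted from the complex of the two partners and given in electronic energy, in the gas phase, at ωB97M-V/def2-TZVP//B3LYP-D3(BJ)/def2-SVP.

What does each partner pay to reach its shape? The electronic distortion energy of partner B at B3LYP-D3(BJ)/def2-SVP in the gas phase, 7.3 kcal/mol, is smaller than that of partner A, 17.7 kcal/mol. What comes back once the distorted partners meet? The calculation gives an electronic interaction energy of -12.2 kcal/mol between the two distorted partners at the transition state at B3LYP-D3(BJ)/def2-SVP in the gas phase.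

The whole path ends in a reaction energy of -77.2 kcal/mol in electronic energy between the minima at the two ends of the path at ωB97M-V/def2-TZVP//B3LYP-D3(BJ)/def2-SVP in the gas phase.

One question stays open, the height of the barrier. With the saddle point and the minima on both sides kept as optimised at B3LYP-D3(BJ)/def2-SVP, the barrier in electronic energy above the complex of the two partners in the gas phase comes to 18.1 kcal/mol at B3LYP-D3(BJ)/def2-SVP, 16.6 kcal/mol at B3LYP-D3(BJ)/6-31G(d), 18.2 kcal/mol at PBE0-D3(BJ)/def2-SVP, 18.8 kcal/mol at PBE0-D3(BJ)/def2-TZVP and 21.1 kcal/mol at ωB97M-V/def2-TZVP. The blind forecast of 15.5 kcal/mol for the barrier in electronic energy above the complex of the two partners at ωB97M-V/def2-TZVP//B3LYP-D3(BJ)/def2-SVP in the gas phase lies 5.6 kcal/mol under the calculated value.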